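The ring of atoms in which the bonds change belongs to the reaction `C1CC1[C:2]#[N+:6][O-:1].C[C:7](C)=[CH2:9]>>C[C:7]1(C)[O:1][N:6]=[C:2](C2CC2)[CH2:9]1`: at the saddle point C2, N6, O1, C7 and C9 stand in a ring of five atoms. One reactant, `[O-:1][N+:6]#[C:2]C1CC1`, holds the chain C2, N6, O1. C2 is triply bonded to N6, which carries a formal positive charge, and N6 is singly bonded to O1, which carries a formal negative charge. The other reactant, `[CH2:9]=[C:7](C)C`, is an alkene with a double bond between C7 and C9. The product is `CC1(C)CC(C2CC2)=NO1`. As drawn, from left to right, this step is a 1,3-dipolar cycloaddition of a nitrile oxide to an alkene.

Each end of the chain in the nitrile oxide meets one end of the alkene. Two bonds form: C2-C9 joins the carbon end of the chain to the methylene end of the alkene, and O1-C7 joins the oxygen end to the alkene's other carbon. In the same step C2-N6 drops to a double bond and C9-C7 drops to a single bond. O1-N6 is drawn as a single bond on both sides of the arrow. The formal charges on N6 and O1 are gone in the product as drawn, and every link between the atoms of the reactants is still present there.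

The reacting atoms carry few groups. C2 bears a cyclopropyl group and no hydrogen; this three-carbon ring is attached through one of its carbons and is drawn intact on both sides of the arrow. N6 and O1 bear no substituent at all. At the alkene the two ends differ: C7 bears two methyl groups, whereas C9 bears two hydrogens and no carbon group. As drawn, the oxygen end therefore goes to the carbon with the two methyl groups. In the product, C7 has four bonds to O1, C9 and the two methyl carbons, and so bears no hydrogen. C9 stands as a methylene group between C2 and C7, and C2 holds the cyclopropyl group beside its double bond to N6.

At B3LYP-D3(BJ)/def2-SVP in the gas phase: electronic energies, counted from the complex of the two partners; a bond's progress is the share made of its change in Wiberg bond order between the path's two ends. 14.9 kcal/mol is the barrier, -38.8 kcal/mol the reaction energy. The saddle point in numbers: C2-C9 2.21 Å (bond order 0.28) and O1-C7 2.42 Å (bond order 0.17). 24%: so far, on the mean, the two forming bonds have come at the saddle point; over 1,461 steps of the class, computed alike, the median is 26%, and the middle eight tenths run from 21% to 31%: this step lies inside that span. Halved at the median of their reaction energies, -34.6 kcal/mol, these steps show a median of 24% at the saddle points of the more downhill half and of 29% in the other half: in this class the bonds have come less far at the saddle points of the more downhill steps; this step is of the more downhill half. Its class beside two others computed alike, in the order of their median reaction energies; each gives that median and the median of how far the bonds have come at the saddle points: this step's class, 1,461 steps: -34.6 kcal/mol, 26%; a [2+2] cycloaddition of two ketenes to a 4-alkylidene beta-lactone (the diketene type), 251 steps: -30.8 kcal/mol, 33%; a retro-hetero-Diels-Alder loss of carbon dioxide from a 3,6-dihydro-2-pyranone to a diene, 409 steps: -0.4 kcal/mol, 53%. In this step's class the bonds have come within 5 points of the class's median in eight of ten or more of the steps: so much to allow for on a next step of the class; less far the more downhill that next step is. With the geometries unchanged, a better level, ωB97M-V/def2-TZVP, gives this step a reaction energy of -47.1 kcal/mol. At ωB97M-V/def2-TZVP the median reaction energy for this step's class would be about -45 kcal/mol in place of -34.6 kcal/mol.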